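`CCC[C:9]1=[C:3](Cl)[CH2:1][N:4]=[N:5][CH2:7]1`

The bonds to watch are C1-N4 and C7-N5, in this labelled reaction: `CCC[C:9]1=[C:3](Cl)[CH2:1][N:4]=[N:5][CH2:7]1>>CCC[C:9]([C:3](Cl)=[CH2:1])=[CH2:7].[N:4]#[N:5]`. As drawn, from left to right, this step is a retro-Diels-Alder loss of dinitrogen from a 3,6-dihydropyridazine to a diene.

Both of those bonds break, and no pair of atoms ends up joined that was apart in the reactant. The starting material is a six-membered ring of C9, C3, C1, N4, N5 and C7, with the two nitrogens next to each other and joined by a double bond, and a second double bond between C3 and C9. C3 carries a chlorine and C9 carries a straight propyl chain. C1 and C7 are methylene carbons, each with two hydrogens, and each is tied to one nitrogen of the pair. N5-N4 rises to a triple bond, and those two atoms leave as dinitrogen. C1-C3 rises to a double bond, and so does C9-C7. C3-C9 drops to a single bond. The diene is an open chain with C1 and C7 as its methylene ends.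

A barrier is counted from the reactant at its lowest located minimum; a solvent model enters by single points alone, on the geometries optimised in the gas phase; every barrier here is an electronic energy at B3LYP-D3(BJ)/def2-SVP. For this step a barrier of 11.3 kcal/mol in the gas phase stands beside one of 12.3 kcal/mol in a conductor-like polarizable continuum model of toluene; that makes a shift of +1.0 kcal/mol. With 345 steps of this class counted, the median shift of the barrier is +1.0 kcal/mol; eight of ten lie between +0.5 kcal/mol and +1.2 kcal/mol; this step is one of the counted; it lies within that span. If a further step of this class is in question, add 1.0 kcal/mol to its barrier in the gas phase to estimate the one in the conductor-like model of toluene, in most cases within 0.5 kcal/mol (so far does the span reach from its median); the margin takes up the spread of the shift: how near a continuum model comes to a real solvent is another matter. Put to this step, the rule gives 11.3 kcal/mol plus 1.0 kcal/mol, or 12.3 kcal/mol: to the tenth the barrier computed in the conductor-like model of toluene; without the 1.0 kcal/mol of the rule the gap is 1.0 kcal/mol.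

How often such an estimate holds was counted on some computed cases of the class; for further cases it may hold less often.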